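`[H]/N=[C:7](/C)[C:9](=[C:8](N)N)[NH2:6]`

Two bonds carry this step as drawn: C8-C7 forms, and C9-C7 breaks. In the reactant `[H]/N=[C:7](/C)[C:9](=[C:8](N)N)[NH2:6]` the imine carbon C7, which also bears a methyl group, is attached to C9. C9 holds the amino nitrogen N6 and is drawn with a double bond to C8, the carbon that carries the two other amino groups. In the product `[H]/N=[C:7](/C)[C:8](N)(N)[C-:9]=[NH2+:6]` the imine carbon stands on C8 in place of C9. The imidoyl group has thus passed from one carbon of the former double bond to its neighbour. The drawn structures show two further changes. C9-C8 drops to a single bond, and C9-N6 rises to a double bond. That leaves a formal negative charge on C9 and a formal positive charge on N6, where the reactant is drawn with no formal charges at all.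

At the saddle point C7, C8 and C9 form a three-membered ring of reacting atoms, and the C9-N6 bond lies outside that ring.

How high is the barrier for such a shift, and how does the number differ from one level to another? A convention is needed before any energy is quoted: the level is B3LYP-D3(BJ)/def2-SVP in the gas phase and the energies are given in electronic energy, unless something else is named; a barrier is counted from the minimum at the reactant end of the path. The saddle point and the minima on both sides were optimised once, and every other level enters as a single point on those structures. For the climb to the saddle point, the barrier in electronic energy above the minimum at the reactant end of the path in the gas phase, always with the saddle point and the minima on both sides as optimised at B3LYP-D3(BJ)/def2-SVP, comes to 64.2 kcal/mol at B3LYP-D3(BJ)/def2-SVP, 64.7 kcal/mol at B3LYP/def2-SVP and 61.1 kcal/mol at ωB97M-V/def2-TZVP.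

What does the dispersion term contribute to this number? In the comparison of the two calculations that share a basis set, at B3LYP-D3(BJ)/def2-SVP, in electronic energy, the D3(BJ) dispersion term moves the barrier, counted from the minimum at the reactant end of the path, by 0.5 kcal/mol, which counts as about the same.

The remaining level changes both the functional and the basis set, and here set against B3LYP-D3(BJ)/def2-SVP, ωB97M-V/def2-TZVP//B3LYP-D3(BJ)/def2-SVP lowers the barrier, counted from the minimum at the reactant end of the path, by 3.1 kcal/mol, both in electronic energy in the gas phase.

What lies at the other end of the path? At the geometry's own level the charge-separated product corresponds to a 43.7 kcal/mol reaction energy in electronic energy between the minima at the two ends of the path at B3LYP-D3(BJ)/def2-SVP in the gas phase. With the dispersion term left out, the calculation yields a 44.4 kcal/mol reaction energy in electronic energy between the minima at the two ends of the path at B3LYP/def2-SVP//B3LYP-D3(BJ)/def2-SVP in the gas phase. The last of the three levels assigns to the same pair of minima a 37.6 kcal/mol reaction energy in electronic energy between the minima at the two ends of the path at ωB97M-V/def2-TZVP//B3LYP-D3(BJ)/def2-SVP in the gas phase.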